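`CC(=O)O[C:4]1=[C:1](C)[CH2:2][O:9][C:5](=O)[CH2:7]1>>CC(=O)O[C:4]([C:1](C)=[CH2:2])=[CH2:7].O=[C:5]=[O:9]`

`C[C:1]1=[C:4](c2ccc(Br)cc2)[CH2:7][C:5](=O)[O:9][CH2:2]1>>C[C:1]([C:4](c1ccc(Br)cc1)=[CH2:7])=[CH2:2].O=[C:5]=[O:9]`

As drawn, from left to right, either reaction is a retro-hetero-Diels-Alder loss of carbon dioxide from a 3,6-dihydro-2-pyranone to a diene.

The acetoxy member and the 4-bromophenyl member start from the same six-membered cyclic ester, with one oxygen atom in the ring and one ring carbonyl group. Around the ring, C4 is double-bonded to C1, C1 carries a methyl group and is joined to the methylene carbon C2, C2 is joined to the ring oxygen O9, O9 to the carbonyl carbon C5, C5 to the methylene carbon C7, and C7 back to C4. In both members, two bonds break, C7-C5 and C2-O9, and no new connection between atoms forms. Each of C7-C4, C1-C2 and O9-C5 rises to a double bond, and C4-C1 drops to a single bond. The one group that is changed sits on C4. In the acetoxy member it is an acetoxy group, bound through its ester oxygen; in the 4-bromophenyl member it is a 4-bromophenyl group, bound through a ring carbon opposite the bromine. C4 belongs to neither breaking bond and keeps its three neighbours; it stands next to C7, which loses its bond to C5. The products are carbon dioxide, built from C5, O9 and the carbonyl oxygen, and an open diene with the carbon chain C2, C1, C4, C7, which keeps the methyl group on C1 and the member's own group on C4.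

The geometries come from B3LYP-D3(BJ)/def2-SVP for both kinds of energy, the harmonic frequencies from the same level; at 1.0 kcal/mol or less a gap counts as too close to call; the level B3LYP-D3(BJ)/def2-SVP and the gas phase apply to every barrier here; both members' barriers are counted from the reactant at its lowest located minimum; a free energy here means 298.15 K and an ideal gas at 1 atm for every molecule. The barriers in electronic energy are 39.4 kcal/mol for the acetoxy member and 38.1 kcal/mol for the 4-bromophenyl member: the 4-bromophenyl member has the lower barrier, by 1.3 kcal/mol. In free energy the calculation gives 37.3 kcal/mol for the acetoxy member and 36.3 kcal/mol for the 4-bromophenyl member; at 1.0 kcal/mol apart the two are too close to call. The barriers move by -2.1 kcal/mol for the acetoxy member and by -1.8 kcal/mol for the 4-bromophenyl member between electronic energy and free energy; the gap, the 4-bromophenyl member's barrier less the acetoxy member's, goes from -1.3 kcal/mol to -1.0 kcal/mol: a move of 0.3 kcal/mol. Among 387 counted pairs that 306 reactions of the class form, the median size of a barrier's move is 2.1 kcal/mol, that of a gap's move 0.5 kcal/mol; 1.1 kcal/mol or less is the move of eight gaps in ten; of the 267 pairs whose gap is called in electronic energy, the order in free energy is the same in 242, the reverse in 1 and too close to call in 24; this pair is among those counted. For a further pair of this class, the gap in free energy is usually found within 1.1 kcal/mol of the gap in electronic energy; the barriers themselves move at least twice as far: 2.1 kcal/mol in the median against 0.5 kcal/mol; the 1.1 kcal/mol comes from the spread of the gaps' moves and says nothing of the error of the harmonic treatment. For this pair the gap's move is 0.3 kcal/mol: within the 1.1 kcal/mol that covers eight cases of ten; the order of the two is called in electronic energy and too close to call in free energy.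

How often such an estimate holds was counted on some computed cases of the class; for further cases it may hold less often.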